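`C/[C:9](N)=[C:3](/C)[C:6](C)(C)[OH:7]`

C9-O7 has to be made and C6-O7 has to be broken in this step: `C/[C:9](N)=[C:3](/C)[C:6](C)(C)[OH:7]>>C[C:9](N)([OH:7])[C:3](C)=[C:6](C)C`. The class of this step gathers steps that start from one molecule, drawn from two public data sets and recomputed alike, in each of which, as here, a carbon-oxygen bond forms, a carbon-oxygen bond breaks, a carbon-carbon single bond becomes a double bond and a carbon-carbon double bond becomes a single bond. The sorting looks at the changing bonds and at which of them share an atom, at nothing beyond in the molecule; the members hold up to 10 non-hydrogen atoms. The reactant is an open-chain allylic alcohol, and its double bond, between C9 and C3, also carries an amino group, which puts an enamine unit in the same molecule. C9 bears that amino group and a methyl group. C3 bears a methyl group and is joined by a single bond to C6. C6 is a tertiary carbon with two methyl groups and the hydroxyl oxygen O7, which keeps its hydrogen. The hydroxyl group shifts from C6 across to C9, the other end of the double bond: C9-O7 forms and C6-O7 breaks. C3-C9 drops to a single bond and C6-C3 rises to a double bond. At the saddle point C9, C3, C6 and O7 form a ring of four atoms. In the product C9 is a saturated carbon holding hydroxyl, amino and methyl groups on the one centre, and the new double bond C6-C3 is tetrasubstituted, with C9 and a methyl group on C3 and two methyl groups on C6. Geometries from B3LYP-D3(BJ)/def2-SVP; on them electronic energies in the gas phase, barriers from the minimum at the reactant end of the path. -1.0 kcal/mol: by so much this step's barrier moves from B3LYP-D3(BJ)/def2-SVP, 57.1 kcal/mol, to ωB97M-V/def2-TZVP, 56.1 kcal/mol. For that change the class's median is +0.7 kcal/mol over 302 steps computed alike; eight of ten lie between -1.5 kcal/mol and +4.4 kcal/mol; this step lies inside that span. The class's median move, +0.7 kcal/mol, is smaller than the allowance, so it is the allowance that counts; for a next step of this class computed alike, add the class's median to its barrier at B3LYP-D3(BJ)/def2-SVP and allow 3.7 kcal/mol either way for the barrier at ωB97M-V/def2-TZVP: it held in eight of ten or more of these steps. With nothing added this step's barriers at B3LYP-D3(BJ)/def2-SVP and at ωB97M-V/def2-TZVP lie 1.0 kcal/mol apart; the class's median added gives a sum of 57.8 kcal/mol, 1.7 kcal/mol away: within the allowance; here the barrier at B3LYP-D3(BJ)/def2-SVP taken as it is lies nearer than the sum. This step is one of the 302 steps counted.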